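On seeing the two molecules, the forecaster pictured one closed loop of four atoms: the nitrogen and one hydrogen of the small amine, and the nitrogen and carbon of the double bond. The reaction as drawn is `[H]/[N:3]=[CH:5]/C.[NH3:7]>>C[CH2:5][NH:3][NH2:7]`. Reading it off the structures, C5-H7 forms, N3-N7 forms, and N7-H7 breaks. The reacting atoms H7, N7, N3 and C5 make a ring of four atoms at the transition state.

The forecaster reasoned that a hydrogen handed over inside so small a ring should be costly to move. It reasoned that the lone pair on N7 would have to attack a nitrogen that should be a poor target for it. The forecaster judged that the new nitrogen-nitrogen bond would be weak, and that it should not pay back what is given up on the way. From this the forecaster expected an energy-consuming step with a high barrier. The forecaster concluded that the transition state should lie on the product side. The link between the two nitrogens was expected to be close to its final length there. The bond from N7 to H7 was expected to be considerably stretched, with the hydrogen expected to be on its way to carbon.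

Now to the computed result, geometry before energy. To fix the names, partner A is `[NH3:7]`, which bears H7 and N7, and partner B is `[H]/[N:3]=[CH:5]/C`, which bears N3 and C5. The new link between the nitrogens comes up for inspection at the start. The optimised saddle point has an N3-N7 distance of 2.05 Å at the transition state, to be set beside an N3-N7 distance of 1.47 Å at the product end of the path. The blind forecast of 1.58 Å for N3-N7 at the transition state came out 0.47 Å too short.

The hydrogen is the next thing to look at. It starts with an N7-H7 distance of 1.02 Å at the reactant end of the path, and the saddle point shows an N7-H7 distance of 1.45 Å at the transition state. On that stretch, the forecast of 1.35 Å for N7-H7 came out 0.10 Å too short, which counts as a hit. On the carbon side the same hydrogen has a C5-H7 distance of 1.32 Å, and the finished bond has a C5-H7 distance of 1.11 Å at the product end of the path.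

Lengths alone do not say how much bonding is in place, and for that the bond orders are needed. A word on terms: by bond order is meant the Wiberg bond order in the IAO basis, by charge the IAO charge, at B3LYP-D3(BJ)/def2-SVP. In these terms, the bond order of N3-N7 at the transition state, 0.66, is larger than that of C5-H7, 0.50. The bond being given up retains an N7-H7 bond order of 0.41 at the transition state, and the former double bond shows a C5-N3 bond order of 1.31. As for the hydrogen caught between its two neighbours, N7-H7 and C5-H7 are about equally far along at the transition state. Across the ring, the three forming and breaking bonds have made 58% of their change in bond order on average at the transition state, and along the path the bonds change in one stage. Where does that put the saddle point along the way from reactants to product? The blind forecast that the transition state would be late does not hold: the transition state is central.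

What remains is the cost. For the energies, unless something else is named, an energy here is an electronic energy at ωB97M-V/def2-TZVP on geometries from B3LYP-D3(BJ)/def2-SVP in the gas phase, and a barrier is counted from the separated molecules. It helps to ask what each molecule has to pay to reach its shape at the saddle point. In the calculation, the electronic distortion energy of partner A at B3LYP-D3(BJ)/def2-SVP in the gas phase, 66.2 kcal/mol, is larger than that of partner B, 15.7 kcal/mol. Bringing the two bent pieces into contact returns an electronic interaction energy of -0.8 kcal/mol between the two distorted partners at the transition state at B3LYP-D3(BJ)/def2-SVP in the gas phase. Electron flow between them can be read from the charges: partner A has given up 0.08 e of charge at the transition state. On the orbital side, the gap from the HOMO of partner A to the LUMO of partner B at B3LYP-D3(BJ)/def2-SVP, 6.9 eV, is smaller than the gap from the HOMO of partner B to the LUMO of partner A at B3LYP-D3(BJ)/def2-SVP, 8.5 eV.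

Then the height of the barrier itself. One treatment comes out with a barrier of 81.0 kcal/mol in electronic energy above the separated molecules at B3LYP-D3(BJ)/def2-SVP in the gas phase. A second functional on the same geometry yields a barrier of 92.4 kcal/mol in electronic energy above the separated molecules at M06-2X/def2-TZVP//B3LYP-D3(BJ)/def2-SVP in the gas phase. The reference treatment arrives at a barrier of 90.5 kcal/mol in electronic energy above the separated molecules at ωB97M-V/def2-TZVP//B3LYP-D3(BJ)/def2-SVP in the gas phase. The blind forecast of 42.0 kcal/mol for the barrier in electronic energy above the separated molecules at ωB97M-V/def2-TZVP//B3LYP-D3(BJ)/def2-SVP in the gas phase came out 48.5 kcal/mol too low.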